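I start with what is drawn. The reactant is `CCC1CCC(O)O1`, with labels `C[CH2:3][CH:5]1CC[CH:4]([OH:2])[O:7]1`. It is a ring of five atoms: four carbons and the oxygen O7. C4 sits next to O7 and carries the hydroxyl group, O2 with H2 on it. C5 sits on the other side of O7 and carries the ethyl group, attached through the methylene carbon C3. Two plain methylene groups close the ring between C4 and C5.

Now the products. I see `O=CCCC=O` and `CC`. A chain with an aldehyde group at each end, and a two-carbon alkane. So the ring is opened and the ethyl group is gone from it.

I go through the bonds one at a time. O2-H2 breaks. C3-H2 forms, and this turns the ethyl group into the alkane. C5-C3 breaks, which sets that fragment free. C4-O7 breaks, which opens the ring. C4-O2 rises to a double bond. C5-O7 rises to a double bond. That makes six changes, and both carbonyl groups are there.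

I trace the loop: H2, O2, C4, O7, C5, C3, and back to H2. At the saddle point the reacting atoms form a ring of six atoms.

The saddle point and the minima on both sides were optimised at B3LYP-D3(BJ)/def2-SVP. The other levels are single points on those geometries.

What is open? How high is the barrier of this step? What do the other levels give for it? How many kilocalories does the number move from one level to the next?

I need a convention now: energies are given in electronic energy at B3LYP-D3(BJ)/def2-SVP in the gas phase, unless something else is named, and a barrier is counted from the minimum at the reactant end of the path.

I begin with the geometry's own level. The calculation gives a barrier in electronic energy above the minimum at the reactant end of the path at B3LYP-D3(BJ)/def2-SVP in the gas phase that comes to 72.0 kcal/mol.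

I turn to the second level. There the calculation gives a barrier in electronic energy above the minimum at the reactant end of the path at B3LYP/def2-SVP//B3LYP-D3(BJ)/def2-SVP in the gas phase that comes to 73.1 kcal/mol.

Two levels remain. The calculation gives a barrier in electronic energy above the minimum at the reactant end of the path at M06-2X/def2-TZVP//B3LYP-D3(BJ)/def2-SVP in the gas phase that comes to 78.6 kcal/mol. For the fourth level it gives a barrier in electronic energy above the minimum at the reactant end of the path at ωB97M-V/def2-TZVP//B3LYP-D3(BJ)/def2-SVP in the gas phase that comes to 77.1 kcal/mol.

Now the reaction energies. The starting level gives a reaction energy of 12.5 kcal/mol in electronic energy between the minima at the two ends of the path at B3LYP-D3(BJ)/def2-SVP in the gas phase. The second entry is a reaction energy of 10.6 kcal/mol in electronic energy between the minima at the two ends of the path at B3LYP/def2-SVP//B3LYP-D3(BJ)/def2-SVP in the gas phase. The third entry is a reaction energy of 19.1 kcal/mol in electronic energy between the minima at the two ends of the path at M06-2X/def2-TZVP//B3LYP-D3(BJ)/def2-SVP in the gas phase. The fourth is a reaction energy of 17.0 kcal/mol in electronic energy between the minima at the two ends of the path at ωB97M-V/def2-TZVP//B3LYP-D3(BJ)/def2-SVP in the gas phase.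

Now the shifts of the barrier. According to the calculation, set against B3LYP-D3(BJ)/def2-SVP, B3LYP/def2-SVP//B3LYP-D3(BJ)/def2-SVP raises the barrier, counted from the minimum at the reactant end of the path, by 1.1 kcal/mol, both in electronic energy in the gas phase. Going on, set against B3LYP-D3(BJ)/def2-SVP, M06-2X/def2-TZVP//B3LYP-D3(BJ)/def2-SVP raises the barrier, counted from the minimum at the reactant end of the path, by 6.5 kcal/mol, both in electronic energy in the gas phase. And for the fourth level, set against B3LYP-D3(BJ)/def2-SVP, ωB97M-V/def2-TZVP//B3LYP-D3(BJ)/def2-SVP raises the barrier, counted from the minimum at the reactant end of the path, by 5.1 kcal/mol, both in electronic energy in the gas phase.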